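Which bonds have to be made and broken in `CC(C)(C1CCCC1)[S@@H+:1][SiH2-:9]>>CC(C)(C1CCCC1)[S:1][SiH3:9]`?

The step drawn here, read from left to right, is a shift of a hydrogen from sulfur to silicon in the Lewis adduct of a silylene with a single thiol molecule, the second half of the insertion into the S-H bond, computed in the gas phase.

Read the two sides atom by atom. Si9-H1 is the new bond on the product side, and S1-H1 is gone from it: one bond forms, one bond breaks, and H1 is the atom they share. On the left stands `CC(C)([SH+:1][SiH2-:9])C1CCCC1`, a single molecule that carries two opposite formal charges on neighbouring atoms, the positive one on S1 and the negative one on Si9. The sulfur in this adduct bears a tertiary alkyl group, and that group holds a five-membered carbon ring. As drawn, S1 has three bonds here, one of them to H1, and Si9 has three bonds as well, two of them to hydrogens of its own. On the right stands `CC(C)([S:1][SiH3:9])C1CCCC1`, a neutral sulfide with a silyl group on its sulfur, and no atom in it has a formal charge. S1 now has two bonds. Si9 now has four, and H1 is the third hydrogen on it. The count of molecules is one on the left and one on the right.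

The level is B3LYP-D3(BJ)/def2-SVP in the gas phase, for geometries and harmonic frequencies too; in this class one molecule becomes another; each reaction energy is the difference between the reactant and the product, each at its lowest located minimum: what the product side has, less what the reactant side has. For this step the calculation gives a reaction energy of -41.3 kcal/mol in electronic energy and of -40.5 kcal/mol with zero-point energy: its correction is +0.8 kcal/mol. Zero-point energy is what vibrations hold even at absolute zero, and the correction is its change from the reactant side to the product side; the number of molecules stays the same, so no free motion is traded for vibration: the correction comes from vibrations that have grown stiffer or softer. Class aside, over 17,607 computed steps in which one molecule becomes another, none larger than 26 non-hydrogen atoms, the corrections have 0.0 kcal/mol as their median, and four in five of them lie from -0.9 kcal/mol to +1.9 kcal/mol; without a class to go by, the rule by the count of molecules gives the estimate: the electronic reaction energy itself, with a margin of 1.9 kcal/mol. For the 141 steps counted in this class alone the correction has a median of +0.8 kcal/mol and spans +0.7 kcal/mol to +1.0 kcal/mol in four cases of five; this step's own correction lies inside that range. For a further step of the class: add 0.8 kcal/mol to its electronic reaction energy to obtain the one with zero-point energy; margin 0.2 kcal/mol, that range's farthest reach from its median, which covers at least four in five of the counted steps; both margins are on the correction between the two kinds of energy, neither on the level's own error. Worked on this step, the rule by the count of molecules keeps -41.3 kcal/mol; the calculation has -40.5 kcal/mol; the two lie 0.8 kcal/mol apart, inside the count's margin of 1.9 kcal/mol. The class's rule on this step: -41.3 kcal/mol plus 0.8 kcal/mol gives -40.5 kcal/mol, which is the computed value to the tenth; here the class's rule comes nearer.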